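What sits on or next to the reacting atoms? The step as drawn is `CC(=O)[N-:5][N+:4](C)=[CH2:3].CC(=O)O[CH:8]=[CH2:6]>>CC(=O)O[C@@H:8]1[CH2:3][N:4](C)[N:5](C(C)=O)[CH2:6]1`.

The step drawn here, read from left to right, is a 1,3-dipolar cycloaddition of an azomethine imine to an alkene.

What does the azomethine imine bring? In `CC(=O)[N-:5][N+:4](C)=[CH2:3]`, a chain of three atoms carries the reacting ends. C3 is a methylene end, double-bonded to N4, and N4 bears a methyl group and the formal positive charge. N5 bears an acetyl group and the formal negative charge.

What does the alkene bring? In `CC(=O)O[CH:8]=[CH2:6]`, the double bond joins C6, a methylene end, to C8, which bears one hydrogen and an acetoxy group attached through its oxygen.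

What stands on the other side? The product side holds one molecule, `CC(=O)O[C@@H:8]1[CH2:3][N:4](C)[N:5](C(C)=O)[CH2:6]1`. Its ring has five members: three carbons and two nitrogens.

Which bonds are new? Two bonds form, C3-C8 and N5-C6. The alkene carbon with the acetoxy group joins the methylene end of the dipole, and the methylene end of the alkene joins the nitrogen with the acetyl group.

Which bonds are gone? C3-N4 drops to a single bond, and C8-C6 drops to a single bond. The formal charges on N4 and N5 are absent from the product as drawn, and C8 is drawn there as a stereocentre.

In this class two molecules become one; both reaction energies are taken between the separate, relaxed molecules of the two sides, the reactant side's energy being taken off the product side's; energies, geometries and harmonic frequencies alike come from B3LYP-D3(BJ)/def2-SVP, gas phase. The correction of this step is +4.8 kcal/mol: its reaction energy is -48.3 kcal/mol in electronic energy and -43.5 kcal/mol with zero-point energy. The correction is a change in zero-point energy, the energy that every vibration keeps even at absolute zero: one molecule made from two has more vibrations than the two had together. Whatever the class, over 22,029 computed steps in which two molecules become one, the largest with 28 non-hydrogen atoms, the corrections have their median at +4.5 kcal/mol; +3.4 kcal/mol to +5.6 kcal/mol holds four in five; a step of an unknown class can go by this: add 4.5 kcal/mol to its electronic reaction energy, give or take 1.1 kcal/mol. That count is mostly of cycloadditions, though, and a whole class of any kind can lie outside its margin. Within the class, over 238 counted steps, the correction has its median at +4.7 kcal/mol; +4.3 kcal/mol to +5.1 kcal/mol holds four of five; this step's own correction lies inside that range. The finer rule puts the reaction energy with zero-point energy of a further step of the class at its electronic reaction energy plus 4.7 kcal/mol, margin 0.4 kcal/mol, that range's farthest reach from its median; both margins are on the correction between the two kinds of energy, neither on the level's own error. On this step the coarser rule gives -43.8 kcal/mol against -43.5 kcal/mol computed: 0.3 kcal/mol apart, inside the coarser rule's margin of 1.1 kcal/mol. The class's rule on this step: -48.3 kcal/mol plus 4.7 kcal/mol gives -43.6 kcal/mol, 0.1 kcal/mol from the computed -43.5 kcal/mol, inside the class's margin of 0.4 kcal/mol; here the class's rule comes nearer.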